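`CC(C)[C@H:7]([CH:4]=[CH2:1])[N+:9](C)(C)[O-:6]>>CC(C)/[CH:7]=[CH:4]/[CH2:1][O:6][N:9](C)C`

`C[N+:9](C)([C@H:7](C1CC1)[CH:4]=[CH2:1])[O-:6]>>C[N:9](C)[O:6][CH2:1]/[CH:4]=[CH:7]/C1CC1`

The pair shown is made of two reactions of a single class: each time, from left to right as drawn, a [2,3]-Meisenheimer rearrangement of an allylic amine oxide.

The single change between the two structures is the group on C7: an isopropyl group in the isopropyl member, a cyclopropyl group in the cyclopropyl member. On the left-hand side each member is a neutral molecule with separated formal charges, a positive N9 bonded to a negative O6. N9 also bears C7, which carries a hydrogen, the changed group and a vinyl unit made of C4 and C1, with the double bond between those two atoms. C7 is a stereocentre there. On the right-hand side N9 and O6 are uncharged, and each product's backbone is an open chain in which O6 links N9 to the methylene carbon C1. In both reactions C1-O6 forms and C7-N9 breaks. C1-C4 drops to a single bond, and C4-C7 rises to a double bond, drawn trans. The stereocentre at C7 is gone. The changed group sits on C7 on each side, directly on an atom whose bonds change: on the left that carbon is bonded to N9, and on the right it is an alkene carbon, joined to C4 by the new double bond.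

One definition serves both members: right-hand side less left-hand side, taken between the reactant and the product, each at its lowest located minimum; which member has the lower, that is the more negative, reaction energy is said only for differences above 1.0 kcal/mol; what is compared throughout is the electronic reaction energy in the gas phase; the structures of reactants and products were optimised once, at B3LYP-D3(BJ)/def2-SVP, and both levels use them.

At M06-2X/def2-TZVP, -14.3 kcal/mol is computed as the reaction energy of the isopropyl member, -12.8 kcal/mol as that of the cyclopropyl member: the isopropyl member is lower in reaction energy by 1.5 kcal/mol.

Taken at ωB97M-V/def2-TZVP, the reaction energy is -14.5 kcal/mol in the isopropyl member's case and -13.0 kcal/mol in the cyclopropyl member's: a difference of 1.5 kcal/mol, and the isopropyl member lies lower.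

The cyclopropyl member's reaction energy less the isopropyl member's equals the energy of an exchange on paper, in which the cyclopropyl member's reaction runs forwards and the isopropyl member's backwards.

The step from M06-2X/def2-TZVP to ωB97M-V/def2-TZVP changes the reaction energy of the isopropyl member by -0.2 kcal/mol and that of the cyclopropyl member by -0.2 kcal/mol: the difference stays at +1.5 kcal/mol, the same to the tenth.

Within the class (128 counted pairs from 81 reactions), this change of level shifts a reaction energy by 0.8 kcal/mol and the difference within a pair by 0.3 kcal/mol, median sizes; in eight pairs out of ten the difference changes by at most 0.5 kcal/mol; of 79 pairs with a lower member at M06-2X/def2-TZVP, that member is still the lower at ωB97M-V/def2-TZVP in 72, the other one in none, and the call is too close in 7; this pair was itself counted for the class.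

In the case of one more pair from this class, the difference at ωB97M-V/def2-TZVP can be put equal to the one at M06-2X/def2-TZVP, a rule that is off by 0.5 kcal/mol or less eight times out of ten; the lower member stays the lower in 72 of 79 pairs that can be ranked; a difference changes by 0.3 kcal/mol in the median, a reaction energy on its own shifts by 0.8 kcal/mol: at least twice as much; the 0.5 kcal/mol reflects how the differences scatter, not how accurate either level is.

The rule holds exactly here: the difference is the same to the tenth at both settings; at M06-2X/def2-TZVP as at ωB97M-V/def2-TZVP, the lower reaction energy belongs to the isopropyl member.

How often such an estimate holds was counted on some computed cases of the class; for further cases it may hold less often.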